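`C/[N:3]=[C:9](\C)[O:8][c:2]1cccc(C(F)F)c1`

Bonds at stake, to be made and broken: C2-N3 and C2-O8 in `C/[N:3]=[C:9](\C)[O:8][c:2]1cccc(C(F)F)c1>>C[N:3]([C:9](C)=[O:8])[c:2]1cccc(C(F)F)c1`. The step drawn here, read from left to right, is a Chapman rearrangement. Left side, for my notes: an aryl imidate. N3 carries a methyl group and a double bond to C9. C9 carries another methyl group and O8, and O8 is tied to C2, a carbon of a six-membered benzene ring. A difluoromethyl group sits on the ring carbon meta to C2. C2 itself bears no hydrogen, and both of its ring neighbours bear one each. Right side: an amide. N3 is bonded to three carbons, namely its methyl carbon, C9 and C2, and C9 is a carbonyl carbon with O8 as its oxygen. C2 passes from O8 to N3: C2-N3 forms and C2-O8 breaks. In the chain of N3, C9 and O8, O8-C9 rises to a double bond and C9-N3 drops to a single bond. Both sides are neutral, with no formal charge on any atom. A solvent model enters by single points alone, on the geometries optimised in the gas phase; the barriers told here are electronic energies, all at B3LYP-D3(BJ)/def2-SVP; as its zero a barrier has the reactant at its lowest located minimum. This step has a barrier of 39.4 kcal/mol in the gas phase and one of 37.3 kcal/mol in a conductor-like polarizable continuum model of toluene, and the shift is -2.1 kcal/mol. Taking the 151 counted steps of the class together, the shift of the barrier has -1.1 kcal/mol as its median and -1.9 kcal/mol to -0.6 kcal/mol as the span of eight in ten; this step, itself counted, lies below that span. Should a further step of the class come up, the estimate of the barrier in the conductor-like model of toluene is the value in the gas phase less 1.1 kcal/mol, plus or minus 0.8 kcal/mol (so far does the span reach from its median); what the margin covers is the shift's spread among the counted steps, not a model's error; with 0.8 kcal/mol of margin on 1.1 kcal/mol, eight cases of ten share the sign of the shift, while its size runs from -1.9 kcal/mol to -0.6 kcal/mol. Worked through for this step, 39.4 kcal/mol less 1.1 kcal/mol equals 38.3 kcal/mol, while the conductor-like model of toluene gives 37.3 kcal/mol; the two lie 1.0 kcal/mol apart, outside the margin; had nothing been taken off, 2.1 kcal/mol would lie between the two.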